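`C[C@@H:8]1[C:9](F)=[CH:7][CH2:2][S:6]1(=O)=O>>C/[CH:8]=[C:9](\F)[CH:7]=[CH2:2].O=[S:6]=O`

`C[C@@H:8]1[C:9](Cl)=[CH:7][CH2:2][S:6]1(=O)=O>>C/[CH:8]=[C:9](\Cl)[CH:7]=[CH2:2].O=[S:6]=O`

The two reactions shown share their class: either one, taken from left to right as drawn, is a cheletropic loss of sulfur dioxide from a 3-sulfolene to a diene.

Common to the fluoro member and the chloro member is the shape of the two sides. The left-hand side is one molecule, a five-membered ring of one sulfur atom and four carbon atoms. The right-hand side is two molecules, an open-chain diene and sulfur dioxide. C8-S6 and C2-S6 break, and the ring is gone; S6 stands with its two oxygen atoms in sulfur dioxide. C8-C9 rises to a double bond, as does C7-C2, and C9-C7 drops to a single bond. The one changed group is the halogen atom on C9: fluorine in the fluoro member, chlorine in the chloro member. On the left-hand side, C9 is a ring atom next to C8, the carbon bonded to S6. On the right-hand side, the halogen stays on C9, an inner carbon of the diene and an atom of both C8-C9 and C9-C7.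

The same structures, those optimised in the gas phase, are used in both media; both reaction energies are defined alike: the difference between the separate, relaxed molecules of the two sides, with the left-hand side subtracted; a difference of 1.0 kcal/mol or less is too close to call; above that, the lower reaction energy is the more negative or less positive one; neither the kind of energy nor the level changes: each number is an electronic reaction energy at B3LYP-D3(BJ)/def2-SVP.

In the gas phase, 4.4 kcal/mol is computed as the reaction energy of the fluoro member, 6.0 kcal/mol as that of the chloro member; the difference comes to 1.6 kcal/mol, and the lower value belongs to the fluoro member.

Taken in a conductor-like polarizable continuum model of toluene, the reaction energy is 5.9 kcal/mol in the fluoro member's case and 7.4 kcal/mol in the chloro member's, so that the fluoro member lies 1.5 kcal/mol lower.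

Run the chloro member's reaction forwards and the fluoro member's backwards, on paper: the energy of that exchange is the chloro member's reaction energy less the fluoro member's.

The step from the gas phase to the conductor-like model of toluene changes the reaction energy of the fluoro member by +1.5 kcal/mol and that of the chloro member by +1.4 kcal/mol; with its sign, the difference is +1.6 kcal/mol before and +1.5 kcal/mol after the change, 0.1 kcal/mol apart.

The count for this class covers 365 pairs built from 285 reactions: one reaction energy shifts by 1.7 kcal/mol and a pair's difference by 0.2 kcal/mol (median sizes); in eight pairs out of ten the difference changes by 0.5 kcal/mol at most; ranking is possible in the gas phase for 269 pairs: in the conductor-like model of toluene the ranking comes out the same in 262, opposite in none, too close to call in 7; that count includes this pair.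

In the case of one more pair from this class, take the difference in the conductor-like model of toluene to be its value in the gas phase: within 0.5 kcal/mol of that value eight times out of ten; the ranking is kept in 262 of 269 ranked pairs; single reaction energies are shifted at least twice as much, 1.7 kcal/mol against 0.2 kcal/mol in the median; the accuracy of the continuum model is not what these counts test.

For this pair the rule is off by 0.1 kcal/mol, a miss within the 0.5 kcal/mol that covers eight pairs in ten; in the gas phase as in the conductor-like model of toluene, the lower reaction energy belongs to the fluoro member.

How often such an estimate holds was counted on some computed cases of the class; for further cases it may hold less often.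

On the same geometries the more reliable ωB97M-V/def2-TZVP gives gas-phase reaction energies of +13.9 kcal/mol for the fluoro member and +15.4 kcal/mol for the chloro member.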